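`C[N+:6](=[CH2:1])[N-:4]C(=O)C(F)(F)F.CC(=O)N[CH:9]=[CH2:7]`

Two bonds have to be made here, C1-C9 and N4-C7, and the drawing to read them from is this one: `C[N+:6](=[CH2:1])[N-:4]C(=O)C(F)(F)F.CC(=O)N[CH:9]=[CH2:7]>>CC(=O)N[C@@H:9]1[CH2:1][N:6](C)[N:4](C(=O)C(F)(F)F)[CH2:7]1`.

The step drawn here, read from left to right, is a 1,3-dipolar cycloaddition of an azomethine imine to an alkene.

On the left stand two molecules. The azomethine imine, `C[N+:6](=[CH2:1])[N-:4]C(=O)C(F)(F)F`, offers a chain of three atoms: C1, N6 and N4. C1 is a methylene end, joined to N6 by a double bond. N6 carries a methyl group and the formal positive charge. N4 carries the formal negative charge and a trifluoroacetyl group, attached through its carbonyl carbon. The alkene, `CC(=O)N[CH:9]=[CH2:7]`, has two different ends. C7 is a plain methylene end. C9 bears one hydrogen and an acetamido group, attached through the amide nitrogen.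

On the right stands one molecule, `CC(=O)N[C@@H:9]1[CH2:1][N:6](C)[N:4](C(=O)C(F)(F)F)[CH2:7]1`, with a five-membered ring. Going round it, the atoms are C9, C1, N6, N4 and C7. The new bond C1-C9 ties the methylene end of the azomethine imine to the alkene carbon that bears the acetamido group. The new bond N4-C7 ties the negatively charged nitrogen to the methylene end of the alkene. No sigma bond is lost on the way across. C1-N6 drops to a single bond, and C9-C7 drops to a single bond. The product has no formal charges, and its two ring nitrogens are direct neighbours. C9 is a stereocentre, and the product is drawn with one configuration there.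

The comparison is of electronic energies in the gas phase; the geometries come from B3LYP-D3(BJ)/def2-SVP and stay the same at both levels; by reaction energy is meant the difference between the separate, relaxed molecules of the two sides.

This step's reaction energy is -40.5 kcal/mol at B3LYP-D3(BJ)/def2-SVP and -32.0 kcal/mol at B3LYP-D3(BJ)/def2-TZVP; the shift is +8.5 kcal/mol.

Within the class, over 494 counted steps, the same change of level shifts the reaction energy by +9.0 kcal/mol in the median, by +8.1 kcal/mol to +10.1 kcal/mol in eight of ten; this step, one of those counted, lies inside that span.

As to a further step of the class, its reaction energy at B3LYP-D3(BJ)/def2-SVP plus 9.0 kcal/mol stands for the one at B3LYP-D3(BJ)/def2-TZVP, with a margin of 1.1 kcal/mol, that span's farthest reach from its median; the margin tells how well the one level can stand in for the other in this class, not how accurate either is.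

Worked on this step, -40.5 kcal/mol plus 9.0 kcal/mol makes -31.5 kcal/mol; the calculation at B3LYP-D3(BJ)/def2-TZVP has -32.0 kcal/mol; the difference, 0.5 kcal/mol, is inside the margin; without the median shift the two values lie 8.5 kcal/mol apart.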